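Three bonds to account for in `COC(=O)OC[C:1]#[CH:6].C[S:7][OH:5]>>COC(=O)OC/[CH:1]=[CH:6]/[S@:7](C)=[O:5]`: C1-H5 forms, C6-S7 forms, O5-H5 breaks. That is my whole list of bonds that form or break, and I start from it. The alkyne is `[CH:6]#[C:1]COC(=O)OC`. Its carbons C1 and C6 share the triple bond. C6 is the terminal carbon and keeps its own hydrogen. C1 carries the methylene group, which is joined through oxygen to the methyl carbonate group. The sulfenic acid is `C[S:7][OH:5]`. S7 carries a methyl group and O5, and O5 carries H5. The vinyl sulfoxide is `COC(=O)OC/[CH:1]=[CH:6]/[S@:7](C)=[O:5]`. I read it atom by atom. The former H5 now stands on C1. S7 now stands on C6, and it still carries the methyl group and O5. C1 and C6 are joined by a double bond there. O5 has lost H5 and is drawn double to S7.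

The step drawn here, read from left to right, is a syn addition of a sulfenic acid to an alkyne over five centres, giving the vinyl sulfoxide.

So H5 has to pass from O5 to C1, and S7 has to bond to C6. Those are the events I must place. I have three things to settle: where the saddle point lies, how high it stands, and how the bond changes are ordered. For the numbers I keep one convention: energies are given in electronic energy at B3LYP-D3(BJ)/def2-SVP in the gas phase and a barrier is counted from the complex of the two partners, unless something else is named. For the bonds, the charges are IAO charges and the bond orders are of Wiberg's kind, in the IAO basis.

Where does the transition state lie? In the calculation, 46% of the stretch of the path in which the bonds change lies before the transition state. How far have the bond changes come there? Judged by how far the bond changes have come at the transition state, 39% on average (under 40% early, over 60% late), the transition state is early; the per cent of the stretch says where it lies on the way, which is another measure.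

I look at C1-H5, C6-S7 and O5-H5 at the saddle point. Once 46% of the stretch of the path in which the bonds change lies behind, the electronic energy at B3LYP-D3(BJ)/def2-SVP in the gas phase has come to 17.7 kcal/mol above the complex of the two partners; C1-H5 measures 1.50 Å (bond order 0.31), C6-S7 measures 2.28 Å (0.45), O5-H5 measures 1.13 Å (0.56).

How high is the saddle point? The climb comes out as a barrier that comes to 17.7 kcal/mol in electronic energy above the complex of the two partners at B3LYP-D3(BJ)/def2-SVP in the gas phase. Beside it stands a barrier that comes to 19.3 kcal/mol in electronic energy above the complex of the two partners at ωB97M-V/def2-TZVP//B3LYP-D3(BJ)/def2-SVP in the gas phase.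

Which of the two new bonds has come further? At the transition state, C1-H5 is less advanced than C6-S7. And how does C6-S7 compare with O5-H5 there? At the transition state, C6-S7 is further along than O5-H5. Do O5-H5 and C1-H5 change together or one after the other? Along the path O5-H5 and C1-H5 change together. Overall, along the path the bonds change in one stage.

Next I look at C1-H5, C6-S7 and O5-H5 beyond the saddle point. Once 98% of the stretch of the path in which the bonds change lies behind, the electronic energy at B3LYP-D3(BJ)/def2-SVP in the gas phase has come to 8.2 kcal/mol below the complex of the two partners; C1-H5 measures 1.10 Å (bond order 0.86), C6-S7 measures 1.86 Å (0.83), O5-H5 measures 1.91 Å (0.06). The point at 98% of that stretch is not the path's end: its energy stands 7.6 kcal/mol above the minimum at the product end of the path. The calculation gives a -15.8 kcal/mol reaction energy in electronic energy between the minima at the two ends of the path at B3LYP-D3(BJ)/def2-SVP in the gas phase. A basis as small as def2-SVP describes oxidised sulfur poorly. On the same geometries the more reliable ωB97M-V/def2-TZVP gives this step a reaction energy of -25.1 kcal/mol.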